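Start with the drawings. The 2-methoxyphenyl member starts from `COc1ccccc1[C:3]1=[CH:9][CH:1]=[CH:8][C@@H:6]1[SiH3:4]` and the methoxy member from `CO[C:3]1=[CH:9][CH:1]=[CH:8][C@@H:6]1[SiH3:4]`. In both, a silyl group stands on C6, a ring carbon that carries one hydrogen, and it has to move to C3, which holds the group that varies. The varied group therefore sits right on an atom that gains a bond. Si4-C3 forms and Si4-C6 breaks. In the ring, C6-C8 rises to a double bond and C9-C1 rises to a double bond, while C3-C9 drops to a single bond and C1-C8 drops to a single bond.

The forecaster reasoned that a methoxy group on C3 would push its lone pair into the diene and steady the reactant. It expected that help to be largely gone at the transition state, with C3 pyramidalizing. It also thought the oxygen would sit badly against a ring taking on negative charge. In the forecaster's view, a 2-methoxyphenyl group on C3 would conjugate less with the diene and would give up less on the way. It reasoned that the aryl ring could also spread out negative charge from the ring carbons near C3. The forecaster expected the 2-methoxyphenyl member to have the lower barrier, and it guessed a size for the gap as well.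

Unless something else is named, an energy here is an electronic energy at ωB97M-V/def2-TZVP on geometries from B3LYP-D3(BJ)/def2-SVP in the gas phase, and a barrier is counted from the reactant at its lowest located minimum. The blind forecast that the 2-methoxyphenyl member would have the lower barrier holds: the barrier in electronic energy above the reactant at its lowest located minimum at ωB97M-V/def2-TZVP//B3LYP-D3(BJ)/def2-SVP in the gas phase for the 2-methoxyphenyl member, 11.0 kcal/mol, is lower than that for the methoxy member, 19.3 kcal/mol. As for the spacing of the two barriers, the barrier in electronic energy above the reactant at its lowest located minimum at ωB97M-V/def2-TZVP//B3LYP-D3(BJ)/def2-SVP in the gas phase of the 2-methoxyphenyl member lies 8.3 kcal/mol below that of the methoxy member. The blind forecast of 2.5 kcal/mol for the gap by which the 2-methoxyphenyl member would lie below the other, both barriers taken in electronic energy above the reactant at its lowest located minimum at ωB97M-V/def2-TZVP//B3LYP-D3(BJ)/def2-SVP in the gas phase, came out 5.8 kcal/mol too small.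

Now the two transition states. The bonds to ask about are Si4-C3, at the carbon with the varied group, and then Si4-C6. The bond orders are of Wiberg's kind, in the IAO basis, at B3LYP-D3(BJ)/def2-SVP. Si4-C6 at the transition state of the 2-methoxyphenyl member, 2.21 Å, is longer than Si4-C3, 2.15 Å. In the same structure, at the transition state of the 2-methoxyphenyl member, Si4-C6 and Si4-C3 are about equally far along. Turning to the methoxy member, Si4-C3 at the transition state of the methoxy member, 2.13 Å, is shorter than Si4-C6, 2.24 Å. Side by side, the two members are about the same in the Si4-C3 distance, the Si4-C6 distance, the share of its change in bond order that Si4-C3 has made and the share of its change in bond order that Si4-C6 has made, all at the transition state.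

The step ends at `COc1ccccc1[C:3]1([SiH3:4])[CH:9]=[CH:1][CH:8]=[CH:6]1` for the 2-methoxyphenyl member and at `CO[C:3]1([SiH3:4])[CH:9]=[CH:1][CH:8]=[CH:6]1` for the methoxy member, with the silyl group and the varied group both on C3. The reaction energy in electronic energy between the separate, relaxed molecules of the two sides at ωB97M-V/def2-TZVP//B3LYP-D3(BJ)/def2-SVP in the gas phase for the methoxy member, 14.1 kcal/mol, is higher than that for the 2-methoxyphenyl member, 5.2 kcal/mol.

The method used for the geometries gives its own pair of barriers. The barrier in electronic energy above the reactant at its lowest located minimum at B3LYP-D3(BJ)/def2-SVP in the gas phase for the methoxy member, 20.9 kcal/mol, is higher than that for the 2-methoxyphenyl member, 13.8 kcal/mol.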